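Notes to self, one ring closure: `C[C:9](=[C:5](C)C)/[C:4](O)=[N:2]/N>>C[C:9]1=[C:4](O)[N:2](N)[C:5]1(C)C`. The forecaster thought first of a four-electron electrocyclic closure.

Reading the drawing: C5 and C9 share a double bond, C4 and N2 share another, and C9 is joined to C4, so the four atoms C5, C9, C4 and N2 make one chain. C5 carries two methyl groups, C9 one, C4 a hydroxy group and N2 an amino group. C5-N2 forms and closes a four-membered ring. C9-C5 drops to a single bond, C4-C9 rises to a double bond, and C4-N2 drops to a single bond. That leaves one double bond inside the ring. The product keeps the hydroxy group on C4 and the amino group on N2, and C5 ends up bonded to C9, to N2 and to its two methyl groups.

The forecaster reasoned that closing a conjugated chain onto itself would be costly. The forecaster expected the two ends to bend toward each other in a twisted, conrotatory motion, which should give up much of the conjugation. The forecaster pictured a small ring holding a double bond as an expensive thing to make. The two methyl groups on C5 should make the approach to nitrogen dearer still. The forecaster judged that the hydroxy and amino groups would offer no push-pull help. The forecaster expected these costs to stack up in the barrier. The forecaster also expected the step to be uphill. The forecaster reasoned that an uphill step should have a transition state that looks like the product. The forecaster expected C5-N2 to be fairly short by that point, and it expected the pi bond to have largely migrated. The forecaster concluded that the transition state would be late.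

Now the calculation, with three things to check: the geometry, the bonds of the chain, the energy. Along the path the bonds change in one stage.

Start with C5-N2, the new bond. The calculated geometry has a C5-N2 distance of 1.54 Å at the product end of the path against a C5-N2 distance of 2.09 Å at the transition state. The forecast of 2.05 Å for C5-N2 was 0.04 Å too short, which counts as a hit.

Next, the bonds as a set. By bond order is meant the Wiberg bond order in the IAO basis, by charge the IAO charge, at B3LYP-D3(BJ)/def2-SVP. For the new bond the calculation shows C5-N2 with a bond order of 0.45 at the transition state, and C5-N2 has made 48% of its change in bond order. The three bonds of the old chain carry C9-C5 with a bond order of 1.22, C4-C9 with a bond order of 1.43 and C4-N2 with a bond order of 1.30.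

Now the position along the path. The blind forecast that the transition state would be late does not hold: the transition state is central.

A look at the charges on the two atoms of the new bond comes next. For the carbon end, the structures carry C5 with a charge of 0.04 e at the reactant end of the path and C5 with a charge of 0.13 e at the transition state. At the nitrogen end stand N2 with a charge of -0.23 e at the reactant end of the path and N2 with a charge of -0.22 e at the transition state.

Energies come last. The level is ωB97M-V/def2-TZVP//B3LYP-D3(BJ)/def2-SVP in the gas phase and the energies are given in electronic energy, unless something else is named; a barrier is counted from the minimum at the reactant end of the path. The closure costs a reaction energy of 19.4 kcal/mol in electronic energy between the minima at the two ends of the path at ωB97M-V/def2-TZVP//B3LYP-D3(BJ)/def2-SVP in the gas phase. Then the climb: the barrier in electronic energy above the minimum at the reactant end of the path in the gas phase, always with the saddle point and the minima on both sides as optimised at B3LYP-D3(BJ)/def2-SVP, comes to 39.6 kcal/mol at B3LYP-D3(BJ)/def2-SVP, 43.8 kcal/mol at M06-2X/def2-TZVP and 42.2 kcal/mol at ωB97M-V/def2-TZVP. The blind forecast of 48.0 kcal/mol for the barrier in electronic energy above the minimum at the reactant end of the path at ωB97M-V/def2-TZVP//B3LYP-D3(BJ)/def2-SVP in the gas phase was 5.8 kcal/mol too high.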